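Start with the drawing and trust nothing else: `CC[C:9]1=[CH:3][CH:7]=[CH:4][CH2:2][S:8](=O)(=O)[CH2:10]1`. S8 carries two oxygens and sits in a seven-membered ring, bonded to the methylene carbons C2 and C10. An ethyl group stands on C9, the ring carbon next to C10, and C9 is double-bonded to C3. On the other side C2 is joined to C4, which is double-bonded to C7. The step as drawn runs `CC[C:9]1=[CH:3][CH:7]=[CH:4][CH2:2][S:8](=O)(=O)[CH2:10]1>>CC[C:9](/[CH:3]=[CH:7]\[CH:4]=[CH2:2])=[CH2:10].O=[S:8]=O`. The step drawn here, read from left to right, is a cheletropic loss of sulfur dioxide from a 2,7-dihydrothiepine 1,1-dioxide to a hexa-1,3,5-triene whose middle double bond is cis along the chain. Two bonds break, C2-S8 and C10-S8. C2-C4, C9-C10 and C7-C3 each rise to a double bond, while C4-C7 and C3-C9 each drop to a single bond.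

The forecaster reasoned that both bonds to S8 would break through the same transition state, in a single stage. The forecaster reasoned that the ethyl group on C9 would stabilise charge or radical character developing at C10 (probably a mistake, since C9 is the middle carbon of that allyl unit and would carry little of either), and on that premise it expected C10-S8 to run ahead of C2-S8. The forecaster judged that loss of a very stable small molecule from the ring would place the products well below the reactant, and it concluded that the transition state should be central. The forecaster argued that this large driving force should keep the barrier low for a bond-breaking step.

Two conventions apply. Barriers are counted from the minimum at the reactant end of the path; unless something else is named they are given in electronic energy, in the gas phase, at B3LYP-D3(BJ)/def2-SVP. Further, the charges are IAO charges and the bond orders are of Wiberg's kind, in the IAO basis.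

Where does the saddle point sit on the path? The transition state comes at 54% of the stretch of the path in which the bonds change. The blind forecast that the transition state would be central does not hold: judged by how far the bond changes have come at the transition state, 64% on average (under 40% early, over 60% late), the transition state is late; the per cent of the stretch says where it lies on the way, which is another measure.

How long are C2-S8 and C10-S8 at that saddle point, and how much bond is left in each? 54% into the stretch of the path in which the bonds change, the electronic energy at B3LYP-D3(BJ)/def2-SVP in the gas phase stands at 20.6 kcal/mol above the minimum at the reactant end of the path; C2-S8 is 2.51 Å long (bond order 0.20), C10-S8 is 2.22 Å long (0.36).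

How high is the climb to it? The calculation finds a 37.3 kcal/mol barrier in electronic energy above the minimum at the reactant end of the path at ωB97M-V/def2-TZVP//B3LYP-D3(BJ)/def2-SVP in the gas phase. Beside that number stands a 20.6 kcal/mol barrier in electronic energy above the minimum at the reactant end of the path at B3LYP-D3(BJ)/def2-SVP in the gas phase. The blind forecast of 24.0 kcal/mol for the barrier in electronic energy above the minimum at the reactant end of the path at B3LYP-D3(BJ)/def2-SVP in the gas phase came out 3.4 kcal/mol too high.

Do C2-S8 and C10-S8 change at one moment, or is one of them in front? C2-S8 is half changed at 38% of the stretch of the path in which the bonds change, and C10-S8 is half changed at 50% of that stretch. At the saddle point itself, C2-S8 is further along than C10-S8 at the transition state. For the sequence, the blind forecast that C10-S8 would change before C2-S8 along the path has the numbers leaning against it: they put C2-S8 ahead, though not by enough on every measure for a firm call.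

Does the path break into stages at any place? The forecast that the path would run in one stage holds: along the path the bonds change in one stage.

What remains of C2-S8 and C10-S8 beyond the saddle point? 98% into the stretch of the path in which the bonds change, the electronic energy at B3LYP-D3(BJ)/def2-SVP in the gas phase stands at 15.8 kcal/mol above the minimum at the reactant end of the path; C2-S8 is 2.89 Å long (bond order 0.04), C10-S8 is 2.66 Å long (0.11). At 98% of that stretch the path is not yet at its end: the energy there lies 2.9 kcal/mol above the minimum at the product end of the path. The calculation gives a reaction energy in electronic energy between the minima at the two ends of the path at B3LYP-D3(BJ)/def2-SVP in the gas phase that comes to 12.9 kcal/mol. The forecast that the products would lie well below the reactant does not hold at this level: between these minima the step is uphill. On the same geometries the more reliable ωB97M-V/def2-TZVP gives this step a reaction energy of +24.4 kcal/mol.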